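`c1cncc(/[CH:7]=[CH:2]\[O:8][CH2:1][CH:3]=[CH2:4])c1`

C7-C4 forms and O8-C1 breaks: these are the two bonds that turn `c1cncc(/[CH:7]=[CH:2]\[O:8][CH2:1][CH:3]=[CH2:4])c1` into `c1cncc([C@@H:7]([CH2:4][CH:3]=[CH2:1])[CH:2]=[O:8])c1`. The drawn structures show what goes with them. C2-O8 rises to a double bond and C1-C3 rises to a double bond. C7-C2 drops to a single bond and C3-C4 drops to a single bond. The pyridine ring stays on C7 throughout, and C7 becomes a stereocentre that carries the aldehyde group and the allyl group.

What shape do the reacting atoms take where the bonds change? At the saddle point C1, C3, C4, C7, C2 and O8 form a ring of six atoms, and its shape is a chair. The saddle point and the minima on both sides of it were optimised at B3LYP-D3(BJ)/def2-SVP in the gas phase. Every other level named below is a single point on those geometries.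

How high is the barrier, and what does each of the levels give for it? A convention comes before the numbers: energies are given in electronic energy at B3LYP-D3(BJ)/def2-SVP in the gas phase, unless something else is named, and a barrier is counted from the reactant at its lowest located minimum. The optimised structures yield a barrier in electronic energy above the reactant at its lowest located minimum at B3LYP-D3(BJ)/def2-SVP in the gas phase that comes to 25.4 kcal/mol. With the other basis set the same step has a barrier in electronic energy above the reactant at its lowest located minimum at B3LYP-D3(BJ)/def2-TZVP//B3LYP-D3(BJ)/def2-SVP in the gas phase that comes to 24.4 kcal/mol. The third level returns a barrier in electronic energy above the reactant at its lowest located minimum at PBE0-D3(BJ)/def2-TZVP//B3LYP-D3(BJ)/def2-SVP in the gas phase that comes to 27.8 kcal/mol.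

What does the step give back once the aldehyde is made? The calculation finds a reaction energy of -12.5 kcal/mol in electronic energy between the separate, relaxed molecules of the two sides at B3LYP-D3(BJ)/def2-SVP in the gas phase. Next stands a reaction energy of -12.7 kcal/mol in electronic energy between the separate, relaxed molecules of the two sides at B3LYP-D3(BJ)/def2-TZVP//B3LYP-D3(BJ)/def2-SVP in the gas phase. The remaining level has a reaction energy of -13.7 kcal/mol in electronic energy between the separate, relaxed molecules of the two sides at PBE0-D3(BJ)/def2-TZVP//B3LYP-D3(BJ)/def2-SVP in the gas phase.

How far does each single point stand from the level of the geometry? For the barrier, set against B3LYP-D3(BJ)/def2-SVP, B3LYP-D3(BJ)/def2-TZVP//B3LYP-D3(BJ)/def2-SVP moves the barrier, counted from the reactant at its lowest located minimum, by 1.0 kcal/mol, which counts as about the same, both in electronic energy in the gas phase. Then, set against B3LYP-D3(BJ)/def2-SVP, PBE0-D3(BJ)/def2-TZVP//B3LYP-D3(BJ)/def2-SVP raises the barrier, counted from the reactant at its lowest located minimum, by 2.5 kcal/mol, both in electronic energy in the gas phase.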